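`CO/[CH:1]=[CH:9]/[CH:3]=[CH2:2].c1cncc(C[CH:6]=[O:7])c1`

C1 carries a methoxy group and sits at one end of a four-carbon chain, C1, C9, C3, C2, whose other end, C2, is a bare methylene. On the other partner, the aldehyde carbon C6 is joined to O7 and to a methylene link that leads to a pyridine ring. The step as drawn is `CO/[CH:1]=[CH:9]/[CH:3]=[CH2:2].c1cncc(C[CH:6]=[O:7])c1>>CO[C@@H:1]1[CH:9]=[CH:3][CH2:2][O:7][C@@H:6]1Cc1cccnc1`. The step drawn here, read from left to right, is a hetero-Diels-Alder reaction of a diene with a heterodienophile. Two bonds form, C1-C6 and C2-O7. C6-O7 drops to a single bond. C1-C9 drops to a single bond, and C3-C2 drops to a single bond, while C9-C3 rises to a double bond.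

The forecaster reasoned that the methoxy group on C1 would make the diene electron rich, but that its push would reach the far end C2 most strongly. Here C6 would bond to C1, so the forecaster judged the help from the methoxy group to be only partial. The forecaster judged the aldehyde to be unactivated, with only a mild inductive pull from the pyridine ring. The forecaster concluded that nothing would ease the climb, with no catalyst and no solvent to assist. The forecaster reasoned that one carbon-carbon pi bond and one carbon-oxygen pi bond would give way to two sigma bonds. The strong carbonyl pi bond should keep the energy release below that of an all-carbon addition.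

For the numbers from here on, unless something else is named, an energy here is an electronic energy at ωB97M-V/def2-TZVP on geometries from B3LYP-D3(BJ)/def2-SVP in the gas phase and a barrier is counted from the separated molecules. Counted that way, the calculation gives a 27.8 kcal/mol barrier at ωB97M-V/def2-TZVP//B3LYP-D3(BJ)/def2-SVP in the gas phase, in electronic energy, above the separated molecules. The blind forecast of 29.0 kcal/mol for the barrier in electronic energy above the separated molecules at ωB97M-V/def2-TZVP//B3LYP-D3(BJ)/def2-SVP in the gas phase proved 1.2 kcal/mol too high, which counts as a hit.

The start of the count can move. The two partners also form a complex, the minimum at the reactant end of the path. Starting there brings a 29.0 kcal/mol barrier at ωB97M-V/def2-TZVP//B3LYP-D3(BJ)/def2-SVP in the gas phase, in electronic energy, above the complex of the two partners. Counted from the complex of the two partners the barrier in electronic energy at B3LYP-D3(BJ)/def2-SVP in the gas phase is 2.8 kcal/mol higher than counted from the separated molecules. One caution: in a basis of this size each partner borrows the other's basis functions once the two are close, which lowers the complex and the transition state by a few kcal/mol against the separated molecules (basis-set superposition).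

Now hold the geometries still and swap the method. With the saddle point and the minima on both sides kept as optimised at B3LYP-D3(BJ)/def2-SVP, the barrier in electronic energy above the separated molecules in the gas phase comes to 21.7 kcal/mol at B3LYP-D3(BJ)/def2-SVP, 21.1 kcal/mol at B3LYP-D3(BJ)/6-31G(d), 26.3 kcal/mol at B3LYP-D3(BJ)/def2-TZVP, 29.4 kcal/mol at ωB97X-D/def2-TZVP and 27.8 kcal/mol at ωB97M-V/def2-TZVP. In the first swap, with B3LYP-D3(BJ)/def2-SVP as the reference, B3LYP-D3(BJ)/6-31G(d)//B3LYP-D3(BJ)/def2-SVP moves the barrier, counted from the separated molecules, by no more than 0.6 kcal/mol, in electronic energy in the gas phase: the two values count as about the same. In the second, with B3LYP-D3(BJ)/def2-SVP as the reference, B3LYP-D3(BJ)/def2-TZVP//B3LYP-D3(BJ)/def2-SVP gives a barrier, counted from the separated molecules, that is 4.6 kcal/mol higher, in electronic energy in the gas phase. In the third, with B3LYP-D3(BJ)/def2-SVP as the reference, ωB97X-D/def2-TZVP//B3LYP-D3(BJ)/def2-SVP gives a barrier, counted from the separated molecules, that is 7.7 kcal/mol higher, in electronic energy in the gas phase.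

Last come the surroundings. Here the barrier, counted from the separated molecules, rises by 1.7 kcal/mol on the way from the gas phase into a conductor-like polarizable continuum model of acetonitrile, at B3LYP-D3(BJ)/def2-SVP, in electronic energy. Next, the barrier, counted from the separated molecules, rises by 1.7 kcal/mol on the way from the gas phase into the SMD (solvation model based on density) continuum model of acetonitrile, at B3LYP-D3(BJ)/def2-SVP, in electronic energy. Turning to the other solvent, the barrier, counted from the separated molecules, moves by 0.9 kcal/mol on the way from the gas phase into a conductor-like polarizable continuum model of toluene, at B3LYP-D3(BJ)/def2-SVP, in electronic energy: the two values count as about the same. Finally, the barrier, counted from the separated molecules, rises by 1.2 kcal/mol on the way from the gas phase into the SMD (solvation model based on density) continuum model of toluene, at B3LYP-D3(BJ)/def2-SVP, in electronic energy.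

The step ends in the ring product. The path closes with a reaction energy of -20.4 kcal/mol at ωB97M-V/def2-TZVP//B3LYP-D3(BJ)/def2-SVP in the gas phase, in electronic energy, between the minima at the two ends of the path. The geometry's own method gives a reaction energy of -17.7 kcal/mol at B3LYP-D3(BJ)/def2-SVP in the gas phase, in electronic energy, between the minima at the two ends of the path. The two sides stand at a reaction energy of -22.0 kcal/mol at ωB97M-V/def2-TZVP//B3LYP-D3(BJ)/def2-SVP in the gas phase, in electronic energy, between the separate, relaxed molecules of the two sides. The blind forecast of -13.0 kcal/mol for the reaction energy in electronic energy between the separate, relaxed molecules of the two sides at ωB97M-V/def2-TZVP//B3LYP-D3(BJ)/def2-SVP in the gas phase proved 9.0 kcal/mol too high.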